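Let us begin with what the forecaster can see: the structures, the bonds that change, the level and the medium. Hidden from it is every number of the calculation, and we will keep those off the board for a while.

Here is the drawing: `C[C@]1(Cl)C[C@@H:3]2[C:7](=O)[O:5][C@H:2]1[CH:8]=[CH:1]2>>O=[C:7]=[O:5].C[C@]1(Cl)C[CH:3]=[CH:1][CH:8]=[CH:2]1`. The step drawn here, read from left to right, is a retro-Diels-Alder loss of carbon dioxide from the bicyclic adduct of a 2-pyrone and an alkene.

Let us read the left side slowly. C2 and C3 are the two bridgeheads of the bicycle. One bridge between them is the lactone, running through O5 and C7. A second bridge is the alkene C1-C8. The third runs through the methylene next to C3 and the carbon next to C2 that bears the methyl group and the chlorine. Two bonds break, C3-C7 and C2-O5. On the right, C3-C1 and C8-C2 rise to double bonds, C1-C8 drops to a single bond, and O5-C7 rises to a double bond in the carbon dioxide that leaves.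

Now for the reasoning that comes from the drawing alone. The forecaster reasoned that the driving force would be large, with carbon dioxide expelled and the ring gaining conjugation. It argued that both bonds would still need considerable stretching before the new pi system could pay anything back. The forecaster guessed its barrier from that balance. Turning to the lengths, the forecaster reasoned that the carbon-oxygen bond was the weaker and more polar of the pair. It expected C2-O5 to be the more advanced bond. The forecaster expected C3-C7 to stretch less in relative terms yet end up the longer of the two in absolute length, since it thought carbon-carbon bonds start longer. The forecaster pictured a central transition state. In the forecaster's view both bonds would be stretched well beyond equilibrium yet still partly intact, with the diene partly formed.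

Now we may uncover the board, and we start by fixing our convention: unless something else is named, an energy here is an electronic energy with zero-point energy at PBE0-D3(BJ)/def2-TZVP on geometries from B3LYP-D3(BJ)/def2-SVP in the gas phase and a barrier is counted from the reactant at its lowest located minimum. Let us take the two ends of the step, where the calculation gives a reaction energy of -6.3 kcal/mol at PBE0-D3(BJ)/def2-TZVP//B3LYP-D3(BJ)/def2-SVP in the gas phase, in electronic energy with zero-point energy, between the separate, relaxed molecules of the two sides. Between those ends stands a saddle point with a single imaginary frequency of 474i cm-1. The climb to it comes out as a barrier of 33.2 kcal/mol at PBE0-D3(BJ)/def2-TZVP//B3LYP-D3(BJ)/def2-SVP in the gas phase, in electronic energy with zero-point energy, above the reactant at its lowest located minimum. The blind forecast of 28.0 kcal/mol for the barrier in electronic energy with zero-point energy above the reactant at its lowest located minimum at PBE0-D3(BJ)/def2-TZVP//B3LYP-D3(BJ)/def2-SVP in the gas phase proved 5.2 kcal/mol too low.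

Next we look at the carbon-carbon bond on its way out. The optimised structures have a C3-C7 distance of 1.53 Å at the reactant end of the path and then a C3-C7 distance of 1.76 Å at the transition state. The forecast of 2.25 Å for C3-C7 proved 0.49 Å too long.

The carbon-oxygen bond comes next, and here the path runs from a C2-O5 distance of 1.45 Å at the reactant end of the path to a C2-O5 distance of 2.22 Å at the transition state. The forecast of 2.05 Å for C2-O5 proved 0.17 Å too short.

How far has each bond come at the saddle point? One more convention goes on the board: the charges are IAO charges and the bond orders are of Wiberg's kind, in the IAO basis, at B3LYP-D3(BJ)/def2-SVP. The two breaking bonds stand at a bond order of 0.61 for C3-C7 at the transition state and a bond order of 0.25 for C2-O5. Alongside them we find a bond order of 1.25 for C3-C1, a bond order of 1.43 for C8-C2 and a bond order of 1.49 for O5-C7. The old alkene bond shows a bond order of 1.46 for C1-C8.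

Let us turn to the motion across the saddle point. C3-C7 makes up 63% of the stretching of the two breaking bonds in the imaginary mode, and C2-O5 makes up 37% of the stretching of the two breaking bonds in the imaginary mode. As for the sequence, along the path C2-O5 changes before C3-C7, and along the path the bonds change in one stage. In terms of the distance travelled, C3-C7 has covered 35% of the way to its product bond order at the transition state, and C2-O5 has covered 72% of the way to its product bond order. The two breaking bonds have made 53% of their change in bond order on average, with a synchronicity of 0.65 at the transition state. The blind forecast that the transition state would be central holds: the saddle point is central.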